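On the whiteboard we read the bonds that change off the structures: `CO[c:1]1[cH:3][n:2][cH:8][nH:5]1>>[H]/[N:5]=[C:1](\OC)[C@H:3]1[N:2]=[CH:8]1`. We start from a five-membered ring of three carbons and two nitrogens that carries a methoxy group, and we end with a three-membered ring of two carbons and one nitrogen that hangs on a carbon bearing the methoxy group and a doubly bonded nitrogen with its hydrogen. C3-C8 forms and C8-N5 breaks.

In e, and in the order reactant end of the path, transition state, product end, the labelled atoms bear these IAO charges, at B3LYP-D3(BJ)/def2-SVP: C3 -0.18, -0.16, -0.09; C1 0.23, 0.31, 0.33; N5 -0.25, -0.43, -0.49; C8 0.03, 0.22, 0.05; N2 -0.31, -0.43, -0.23.

C8 is the ring carbon with one hydrogen that sits between the two nitrogens, and N2 is the ring nitrogen that carries no hydrogen; for this pair, C8 is more positive at the transition state than at either end of the path: by 0.19 e than at the reactant end, by 0.17 e than at the product end; N2 is more negative at the transition state than at either end of the path: by 0.12 e than at the reactant end, by 0.20 e than at the product end. N5 is the ring nitrogen with the hydrogen, bonded to the carbon that holds the methoxy group, and the calculation finds that the largest shift toward negative charge among the labelled atoms on the way to the transition state is N5's: 0.18 e. Signs left aside, there is more charge on the labelled atoms at the transition state than at the reactant end of the path or at the product end.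

The Wiberg bond orders (IAO basis, at B3LYP-D3(BJ)/def2-SVP) of the bonds that change, again at the reactant end of the path, the transition state and the product end: C3-C8 0.04, 0.50, 0.98; C8-N5 1.20, 0.75, 0.02; C1-C3 1.50, 1.40, 0.99; C3-N2 1.26, 0.80, 0.89; C1-N5 1.18, 1.19, 1.84; N2-C8 1.61, 1.60, 1.96.

C3 is the ring carbon with one hydrogen next to the methoxy-bearing carbon, and we draw it across the ring from C8. The transition state has a single imaginary frequency of 615i cm-1; of the stretching of the two forming and breaking bonds in that mode C3-C8 makes up the largest share, 91%. Added up over the changing bonds that end at one atom, the Wiberg orders at the reactant end of the path, at the transition state and at the product end come to: C8 (C3-C8, C8-N5 and N2-C8): 2.85, 2.85, 2.96, at the transition state neither lowest nor highest by as much as 0.10; N2 (C3-N2 and N2-C8): 2.87, 2.40, 2.85, lowest at the transition state; N5 (C8-N5 and C1-N5): 2.38, 1.94, 1.86, at the transition state neither lowest nor highest by as much as 0.10. Of every 100 labelled carbon and hydrogen atoms, in the steps computed for this set as this one was, that have two or more changing bonds and are more positive at the transition state than at either end of the path, the sum of these bonds' orders is lowest at the transition state, by 0.10 or more against both ends, in 84, neither lowest nor highest by that much in 15, and highest in 1; C8 is one of the 15 in which it is neither.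

For the passage from the five-membered ring to the three-membered ring with its open side chain, we write down what was computed, namely a barrier of 96.2 kcal/mol in electronic energy above the minimum at the reactant end of the path at ωB97M-V/def2-TZVP//B3LYP-D3(BJ)/def2-SVP in the gas phase.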